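`Fc1cccc(/[CH:4]=[S+:8]/[O-:9])c1.FC(F)(F)[C:2]#[CH:1]`

C4 carries one hydrogen and a phenyl ring with a fluorine in the meta position. It is doubly bonded to S8, which holds the formal positive charge and carries O9 with the formal negative charge. On the alkyne, C1 bears a hydrogen and C2 the trifluoromethyl group. The labelled reaction is `Fc1cccc(/[CH:4]=[S+:8]/[O-:9])c1.FC(F)(F)[C:2]#[CH:1]>>Fc1cccc([C@@H:4]2[S:8][O:9][CH:1]=[C:2]2C(F)(F)F)c1`. As drawn, from left to right, this step is a 1,3-dipolar cycloaddition of a sulfine (a thiocarbonyl oxide) to an alkyne. C4-C2 and O9-C1 form, C4-S8 drops to a single bond, C2-C1 drops to a double bond, and a five-membered ring of C4, S8, O9, C1 and C2 closes.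

From the structures one would expect the trifluoromethyl group to pull density from C2 and to activate the alkyne strongly. The meta-fluorophenyl ring should slightly damp the nucleophilicity of C4. The forecaster thought the sulfine soft and weakly stabilised. The forecaster judged that the activation of the alkyne should outweigh the damping at C4. For the reaction energy, the forecaster reasoned that one alkyne pi bond and the carbon-sulfur pi bond would be traded for two sigma bonds. The relaxation of the triple bond to a ring alkene should release energy. The weak sulfur-oxygen linkage and the lost conjugation of C4 with the aryl ring should cost some of it. The forecaster concluded that the step should release energy on balance.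

For all that follows, the level is ωB97M-V/def2-TZVP//B3LYP-D3(BJ)/def2-SVP in the gas phase and the energies are given in electronic energy, unless something else is named; a barrier is counted from the separated molecules. The saddle point presents a barrier in electronic energy above the separated molecules at ωB97M-V/def2-TZVP//B3LYP-D3(BJ)/def2-SVP in the gas phase that comes to 14.8 kcal/mol. The blind forecast of 17.0 kcal/mol for the barrier in electronic energy above the separated molecules at ωB97M-V/def2-TZVP//B3LYP-D3(BJ)/def2-SVP in the gas phase lies 2.2 kcal/mol over the calculated value.

This bare figure is the start of a series. Next in line stands a barrier in electronic energy with zero-point energy above the separated molecules at ωB97M-V/def2-TZVP//B3LYP-D3(BJ)/def2-SVP in the gas phase that comes to 15.8 kcal/mol. The series goes on with a barrier in enthalpy above the separated molecules at ωB97M-V/def2-TZVP//B3LYP-D3(BJ)/def2-SVP in the gas phase that comes to 15.4 kcal/mol. The free energy of activation is the free-energy difference between the saddle point and the starting point, the quantity that enters the rate of the step. The calculation then reaches a barrier in free energy (harmonic, 1 atm) above the separated molecules at ωB97M-V/def2-TZVP//B3LYP-D3(BJ)/def2-SVP in the gas phase that comes to 28.6 kcal/mol. A change in the treatment of low modes yields a barrier in free energy (low modes after Grimme, 1 atm) above the separated molecules at ωB97M-V/def2-TZVP//B3LYP-D3(BJ)/def2-SVP in the gas phase that comes to 29.5 kcal/mol. A change of standard state yields a barrier in free energy (harmonic, 1 M) above the separated molecules at ωB97M-V/def2-TZVP//B3LYP-D3(BJ)/def2-SVP in the gas phase that comes to 26.7 kcal/mol. Both changes at once yield a barrier in free energy (low modes after Grimme, 1 M) above the separated molecules at ωB97M-V/def2-TZVP//B3LYP-D3(BJ)/def2-SVP in the gas phase that comes to 27.6 kcal/mol.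

So far every count began at the separated molecules. The other starting point brings a barrier in electronic energy above the complex of the two partners at ωB97M-V/def2-TZVP//B3LYP-D3(BJ)/def2-SVP in the gas phase that comes to 20.2 kcal/mol. Beside it stands a barrier in enthalpy above the complex of the two partners at ωB97M-V/def2-TZVP//B3LYP-D3(BJ)/def2-SVP in the gas phase that comes to 19.5 kcal/mol. The same saddle point also has a barrier in free energy (harmonic, 1 M) above the complex of the two partners at ωB97M-V/def2-TZVP//B3LYP-D3(BJ)/def2-SVP in the gas phase that comes to 23.5 kcal/mol. With the low modes treated after Grimme, the step has a barrier in free energy (low modes after Grimme, 1 M) above the complex of the two partners at ωB97M-V/def2-TZVP//B3LYP-D3(BJ)/def2-SVP in the gas phase that comes to 22.3 kcal/mol.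

The step leads to the ring with a reaction energy of -59.6 kcal/mol in electronic energy between the separate, relaxed molecules of the two sides at ωB97M-V/def2-TZVP//B3LYP-D3(BJ)/def2-SVP in the gas phase. The blind forecast of -36.0 kcal/mol for the reaction energy in electronic energy between the separate, relaxed molecules of the two sides at ωB97M-V/def2-TZVP//B3LYP-D3(BJ)/def2-SVP in the gas phase lies 23.6 kcal/mol over the calculated value. The same path carries a reaction energy of -54.0 kcal/mol in electronic energy between the minima at the two ends of the path at ωB97M-V/def2-TZVP//B3LYP-D3(BJ)/def2-SVP in the gas phase. The calculation also has a reaction energy of -61.2 kcal/mol in electronic energy between the minima at the two ends of the path at B3LYP-D3(BJ)/def2-SVP in the gas phase.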